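A: Here is the step: `[Au+:4]<-1(<-[P:5](C)(C(C)(C)C)C(C)(C)C)<-[C:1](c2c([NH2:3])nc(n(c2)[C@@H]2S[C@H](CO)C(=C2)F)=O)#[C:2]1C>>[Au:4]([C:1]1=[C:2]([NH2+:3]c2c1cn([C@@H]1S[C@H](CO)C(F)=C1)c(n2)=O)C)<-[P:5](C(C)(C)C)(C)C(C)(C)C`. The energies and structures were obtained with a neural network potential named OrbMol v2.

B: Take the hydroxymethyl group as one end of the drawing. It sits on a five-membered ring that contains sulfur, and fluorine sits on a carbon of the double bond in that ring.

A: The ring carbon bonded to sulfur on the other side carries a nitrogen of a six-membered ring, a cytosine with its carbonyl group.

B: Walking round that ring, we reach the carbon bearing the amino nitrogen N3. The next ring carbon bears the alkyne C1-C2, and a methyl group ends the chain on C2.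

A: And at the end of the walk?

B: Gold, Au4, sits side-on over C1 and C2. In the starting complex Au4 bears di-tert-butylmethylphosphine.

A: What kind of step is this?

B: The step is the closure of a five-membered ring by a neighbouring heteroatom on a gold-bound alkyne. By the drawing, C2-N3 forms, and Au4-C2 breaks. In the end drawing N3 bears hydrogens and the plus sign, C1 and C2 share a double bond, and the methyl group stays on C2. Au4 sits on C1 alone and keeps its phosphorus, P5.

A: The drawing leaves the path open. When does gold let go of C2?

B: Au4-C2 is 2.28 Å at the outset, 2.82 Å at the top and 3.10 Å at the finish. At the top Au4-C1 reads 2.11 Å; it is 2.32 Å at the outset and 2.07 Å at the finish.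

A: What becomes of the alkyne on the way?

B: C1-C2 passes from 1.23 Å at the outset to 1.27 Å at the top and to 1.34 Å at the finish. At the top the angle Au4-C1-C2 comes to 111°; it is 73° at the outset and 130° at the finish.

A: How far has the new bond come at the top?

B: C2-N3 passes from 2.22 Å at the top to 1.53 Å at the finish.

A: And the axis through gold?

B: The angle P5-Au4-C1 is 177° both at the top and at the finish.

A: What is the system behind the energies, and what do they cost?

B: The whole is a singly charged cation, taken without a counterion. OrbMol v2 imitates ωB97M-V/def2-TZVPD, and a small network trained at that level on similar steps corrected the electronic energies. Zero-point energy is left out of the electronic energies. Barriers count from the starting minimum, as gas-phase electronic energy, unless said otherwise. The step costs a barrier that comes to 21.0 kcal/mol in electronic energy. The barrier rests on one starting conformer.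

A: And where does it end?

B: The end lies 3.0 kcal/mol above the start in electronic energy.

A: What about free energy?

B: The step then needs 22.6 kcal/mol as the free energy of activation at 298 K and one atmosphere (Grimme's treatment of low modes). The free energy of the step at 298 K comes to 7.6 kcal/mol. The thermal terms stem from the potential without the correction.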